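I start with the groups next to the metal. `[Rh+2:2]<-1<-2<-3<-4(<-[n:6]5c([NH:5]C)nc(NCc6ccccc6)nc5-c5[cH:7]cccc5CO)([O:3]C(C)=[O:1])<-[cH]5[cH-]4[cH]3[cH]1[cH]25>>[Rh+2:2]<-1<-2<-3<-4<-5(<-[O:3]=C(C)[OH:1])([c:7]6cccc(CO)c6-c6nc(nc([n:6]56)[NH:5]C)NCc5ccccc5)<-[cH-]5[cH]1[cH]4[cH]2[cH]53` In the starting complex Rh2 bears cyclopentadienyl and acetate. I also see N6 of a triazine ring sitting on Rh2. That ring carries an aryl ring, and C7 is an ortho carbon of the aryl ring, with H7 on it. The other ortho carbon carries a hydroxymethyl group. A methylamino group on the triazine sits beside N6 and carries H5, and a benzylamino group sits across the triazine from N6. An arrow in the drawing shows a ligand atom that lends electrons to the metal, and neighbouring carbons with arrows are held side-on as one unit. At the start C7 touches Rh2, although the drawing gives no bond. What happens here? In the drawing Rh2-C7 and H7-O1 form while C7-H7 breaks. What happens here is a metalation of an aromatic carbon by rhodium, with the proton passed to a bound carboxylate. I keep the bookkeeping in view. The source of both geometries and energies is OrbMol v2, a neural network potential. The complex holds a single positive charge overall, and no counterion was included. The other steps of the cycle were left out.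

The forecaster saw the drawing, the type of step and a note on the start, and no number. It took the cationic rhodium with its bare ring as somewhat electrophilic, a metal suited to the acetate-assisted path. With N6 anchoring the aryl ring and C7 already at the metal, it judged much of the approach paid for, leaving a modest barrier for bending the aryl ring towards the triazine plane and swinging O1 onto H7. It thought H5 probably hydrogen-bonded to the acetate in the start, which would raise the barrier a little, and it gave the hydroxymethyl group only mild twisting strain. In the product it set a strong rhodium-aryl bond and a new metallacycle against the acetate turning into a weakly held neutral acid, and it let these terms nearly cancel, leaving the step slightly downhill. It pictured a saddle point fairly central but somewhat early in proton transfer, with the metal-carbon bond only just above its final value and the carbon-hydrogen bond well stretched.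

Now the calculation. OrbMol v2 was fitted to ωB97M-V/def2-TZVPD, and a small network taught at that level on like steps corrected its electronic energies. Zero-point energy is left out of the electronic energies, and a hydrogen moves in this step. The measure is gas-phase electronic energy, from the starting minimum. I find a 4.7 kcal/mol barrier. The path was traced from a single starting conformer. The start is the form with one carboxylate arm free, and the cost of getting there from the chelate is left out. How did the forecaster do on the climb? The guess for the barrier, 9.0 kcal/mol, was 4.3 kcal/mol too high. Next I take the end of the step. The second minimum sits 13.8 kcal/mol below the first. The guess of -1.0 kcal/mol for end minus start was 12.8 kcal/mol too high. I also read off a return barrier of 18.5 kcal/mol.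

Then I walk through the geometry. Which bond do I follow first? The new one at the metal. Rh2-C7 is 2.46 Å in the reactant form, 2.18 Å at the saddle and 2.02 Å in the product form. For Rh2-C7 at the saddle the forecast stood at 2.19 Å, 0.01 Å too long. Next comes the bond that breaks. In the reactant form C7-H7 is 1.10 Å, at the saddle point 1.31 Å. For C7-H7 at the transition state the guess was 1.34 Å, 0.03 Å too long. The proton has to land on the free oxygen. H7-O1 is 1.36 Å at the saddle point and 0.98 Å in the product form. Does it travel in a line? At the transition state the angle C7-H7-O1 comes to 166°. Does the acetate stay on the metal? Rh2-O3 is 2.04 Å in the reactant form, 2.08 Å at the transition state and 2.14 Å in the product form. Does the metallacycle keep its bite? At the transition state the angle N6-Rh2-C7 is 77°, in the product form 78°. I note where the acetate sits beside the aryl carbon too. The angle O3-Rh2-C7 measures 102° in the transition state. Last, the contact the forecaster raised. At the transition state H5···O3 measures 2.1 Å; it is 2.1 Å in the reactant form and 2.7 Å in the product form.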